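Which bonds have to be made and broken in this step: `Br[C:8]1=[CH:1][C@@H:4](c2ccccc2)[N:9]=[N:7][CH2:2]1>>Br[C:8](/[CH:1]=[CH:4]\c1ccccc1)=[CH2:2].[N:9]#[N:7]`?

Start with the two that break, C4-N9 and C2-N7. The step drawn here, read from left to right, is a retro-Diels-Alder loss of dinitrogen from a 3,6-dihydropyridazine to a diene.

Left of the arrow stands one molecule, `Br[C:8]1=[CH:1][C@@H:4](c2ccccc2)[N:9]=[N:7][CH2:2]1`, a six-membered ring with two nitrogen atoms side by side in it. Right of the arrow stand two molecules: the diene `[CH2:2]=[C:8](Br)/[CH:1]=[CH:4]\c1ccccc1`, an open chain, and dinitrogen, `[N:9]#[N:7]`. No pair of atoms that was unbonded in the ring becomes bonded, and every new bond order on the product side lies between atoms that were already joined. C4-C1 rises to a double bond. C8-C2 rises to a double bond. C1-C8 drops to a single bond, and it is now the link between the two double bonds of the diene. N7-N9, a double bond in the ring, is the triple bond of dinitrogen on the product side.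

The reacting carbons carry different things. A phenyl group sits on C4, which is a stereocentre in the ring as drawn and an alkene carbon in the diene, where the phenyl group and C8 stand cis across C1-C4. Bromine sits on C8. C2 is a ring methylene on the left and the methylene end of the diene on the right.

A reaction energy here is the product side's energy less the reactant side's, taken between the separate, relaxed molecules of the two sides; a single level serves throughout, B3LYP-D3(BJ)/def2-SVP in the gas phase, for geometries and harmonic frequencies too; the class is one in which one molecule becomes two; each species counts as an ideal gas at 1 atm, 298.15 K. A correction of -15.3 kcal/mol leads from this step's reaction energy of -31.2 kcal/mol in electronic energy to -46.5 kcal/mol in free energy. One molecule ends as two, so vibration has turned into free motion: the entropy term alone comes to -12.7 kcal/mol; zero-point energy and thermal enthalpy make up the other -2.6 kcal/mol of the correction. Over 8,144 computed steps of every class in which one molecule becomes two (up to 24 non-hydrogen atoms), the corrections centre on a median of -15.1 kcal/mol, with four in five between -17.1 kcal/mol and -13.3 kcal/mol; for a similar step of a class not counted here: take 15.1 kcal/mol off its electronic reaction energy; margin 2.0 kcal/mol. That margin comes from the steps counted, most of which lose a small molecule, and does not hold for every class: many steps that split a molecule take off about 18 kcal/mol. The 345 steps counted for this class have their median correction at -14.8 kcal/mol, and four in five of the corrections lie between -15.4 kcal/mol and -14.1 kcal/mol; the step told here stands inside that range. To estimate the reaction energy in free energy of a further step of this class, take 14.8 kcal/mol off its electronic reaction energy and allow 0.7 kcal/mol, as far as that range reaches from the median; neither margin says how accurate a reaction energy is at this level: each measures the spread of the correction. Here the rule by the count of molecules yields -46.3 kcal/mol and the calculation -46.5 kcal/mol: a gap of 0.2 kcal/mol, inside that rule's margin of 2.0 kcal/mol. Worked with the class's median, -31.2 kcal/mol less 14.8 kcal/mol comes to -46.0 kcal/mol, 0.5 kcal/mol from the computed -46.5 kcal/mol, inside the class's margin of 0.7 kcal/mol; here the coarser rule comes nearer. With the geometries unchanged, a better level, ωB97M-V/def2-TZVP, gives this step an electronic reaction energy of -36.3 kcal/mol.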